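`Oc1cc2OC[C@H](C(=O)c2cc1)c1c(OC[CH:5]=[CH2:6])[c:8]c(c(c1OC)OC)OC`

What does it take for the aryl radical at C8 to bond to C6, the terminal carbon of its own allyl group? Let us put the step on the board: `Oc1cc2OC[C@H](C(=O)c2cc1)c1c(OC[CH:5]=[CH2:6])[c:8]c(c(c1OC)OC)OC>>O(C)c1c([c:8]2[CH2:6][CH:5]COc2c([C@H]2C(=O)c3c(OC2)cc(O)cc3)c1OC)OC`. In kind, the step is an attack of an aryl radical on an allyl group that closes a six-membered ring.

We read the reactant slowly. C8 is the radical carbon of a benzene ring. One neighbour of C8 carries a methoxy group, and the other carries the allyloxy oxygen. The next ring carbon beyond that oxygen holds the bicyclic ketone with its hydroxyl group. In the allyl chain, C5 and C6 share the double bond, and C5 is attached to the methylene group on the oxygen.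

Now the bond changes. One bond has to form: C6-C8 closes the new ring. C6-C5 becomes single, and in the product C5 carries the unpaired electron. Nothing has to break outright.

That leaves us with some open questions. How close are C6 and C8 in the transition structure? How far has the double bond between C5 and C6 stretched in that picture? And how much energy does the closure ask for?

The computed structure shows C6-C8 of length 2.29 Å at the transition state and C6-C5 measuring 1.35 Å in the transition structure. Beside that picture we set C6-C5 measuring 1.32 Å at the path's start, and then C6-C5 measuring 1.48 Å at the path's product end and C6-C8 measuring 1.51 Å at the product end.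

Now the energies: gas-phase electronic energy is meant, measured from the minimum on the reactant side. Both geometries and energies rest on OrbMol v2, a neural network potential. The aryl radical at C8 faces a 7.2 kcal/mol barrier. And where does the step finish? The ring closure carries a -39.1 kcal/mol reaction energy, from start to end of the path. The path was followed from a single starting conformer. The potential imitates ωB97M-V with def2-TZVPD.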